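Bonds to make and break in `C[C:3](=[CH2:8])[C:7](c1ccc(Br)cc1)=[N+:2]=[N-:5]>>C[C:3]1=[C:7](c2ccc(Br)cc2)[N:2]=[N:5][CH2:8]1`: C8-N5 is the new bond, and it closes the ring. C3-C7 rises to a double bond, and C8-C3 and C7-N2 each drop to a single bond. N2-N5 is drawn double on both sides. No bond breaks outright in the drawing. Reading the atoms off the labels: C8 is the methylene end of the vinyl group, C3 carries the methyl group, C7 carries the bromophenyl group and is bonded to N2, and N5 is the terminal nitrogen. The product has a five-membered ring made of C3, C7, N2, N5 and C8, with the methyl and bromophenyl groups still on C3 and C7.

As drawn, from left to right, this step is a 1,5-electrocyclisation of a vinyldiazo compound to a 3H-pyrazole.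

Note to self on the setup: the saddle point and the minima on both sides were optimised at B3LYP-D3(BJ)/def2-SVP, and every other level here is a single point on those structures. Two questions stay open. How high is the saddle point above the reactant at the level where it was found? And what does each of the other levels give for the same structures?

Convention for these notes: energies are given in electronic energy at B3LYP-D3(BJ)/def2-SVP in the gas phase, unless something else is named, and a barrier is counted from the reactant at its lowest located minimum.

The climb to the saddle point comes out as a 23.8 kcal/mol barrier in electronic energy above the reactant at its lowest located minimum at B3LYP-D3(BJ)/def2-SVP in the gas phase. The product side of the step comes with a reaction energy of -10.9 kcal/mol in electronic energy between the reactant and the product, each at its lowest located minimum at B3LYP-D3(BJ)/def2-SVP in the gas phase.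

Start the single points with B3LYP/def2-SVP, which shares its basis set with the geometry's own level. The saddle point now stands at a 24.1 kcal/mol barrier in electronic energy above the reactant at its lowest located minimum at B3LYP/def2-SVP//B3LYP-D3(BJ)/def2-SVP in the gas phase. For the product side, the calculation has a reaction energy of -11.3 kcal/mol in electronic energy between the reactant and the product, each at its lowest located minimum at B3LYP/def2-SVP//B3LYP-D3(BJ)/def2-SVP in the gas phase. Set against B3LYP-D3(BJ)/def2-SVP, B3LYP/def2-SVP//B3LYP-D3(BJ)/def2-SVP moves the barrier, counted from the reactant at its lowest located minimum, by 0.3 kcal/mol, which counts as about the same, both in electronic energy in the gas phase.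

The remaining two levels differ from the geometry's own level in functional and in basis set alike. Take M06-2X/def2-TZVP next. Here the step has a 28.0 kcal/mol barrier in electronic energy above the reactant at its lowest located minimum at M06-2X/def2-TZVP//B3LYP-D3(BJ)/def2-SVP in the gas phase. The product side comes with a reaction energy of -12.9 kcal/mol in electronic energy between the reactant and the product, each at its lowest located minimum at M06-2X/def2-TZVP//B3LYP-D3(BJ)/def2-SVP in the gas phase. Set against B3LYP-D3(BJ)/def2-SVP, M06-2X/def2-TZVP//B3LYP-D3(BJ)/def2-SVP raises the barrier, counted from the reactant at its lowest located minimum, by 4.2 kcal/mol, both in electronic energy in the gas phase.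

The final single point on these structures carries a 26.0 kcal/mol barrier in electronic energy above the reactant at its lowest located minimum at ωB97X-D/def2-TZVP//B3LYP-D3(BJ)/def2-SVP in the gas phase. On the product side there is a reaction energy of -15.2 kcal/mol in electronic energy between the reactant and the product, each at its lowest located minimum at ωB97X-D/def2-TZVP//B3LYP-D3(BJ)/def2-SVP in the gas phase. Set against B3LYP-D3(BJ)/def2-SVP, ωB97X-D/def2-TZVP//B3LYP-D3(BJ)/def2-SVP raises the barrier, counted from the reactant at its lowest located minimum, by 2.2 kcal/mol, both in electronic energy in the gas phase.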